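Note to self, this one is about a single saddle point seen at several levels. The step as drawn, with the reacting atoms labelled: `c1ccc([C:3]2=[CH:6][C@@H:8]3O[C@H:7]2[CH:5]=[CH:4]3)nc1>>[CH:4]#[CH:5].c1ccc(-[c:3]2[cH:7]o[cH:8][cH:6]2)nc1`. Start with what sits where. A pyridine ring hangs on C3, attached through the ring carbon next to its nitrogen, and C3 is double-bonded to C6, which carries a hydrogen. C7 and C8 are the two bridgehead carbons; each has a hydrogen, and the ring oxygen spans them. C7 is attached to C3 and C5, while C8 is attached to C6 and C4. The remaining double bond is C4-C5, with one hydrogen on each carbon and no other group.

Reading across the arrow, two bonds break: C7-C5 and C8-C4. C7-C3 rises to a double bond, and C6-C8 rises to a double bond. C3-C6 drops to a single bond, and C4-C5 rises to a triple bond. C3, C6, C8, C7 and the oxygen make up the furan ring, with the pyridine ring still on C3, and the two carbons C4 and C5 leave as the alkyne. The step drawn here, read from left to right, is a retro-Diels-Alder loss of an alkyne from a 7-oxanorbornadiene to a furan.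

The saddle point and the minima on both sides were optimised at B3LYP-D3(BJ)/def2-SVP, and every other level here is a single point on those geometries. So, how high is the saddle point above the reactant, what is the energy of the whole step, and how far do those numbers differ from level to level?

What follows is electronic energy at B3LYP-D3(BJ)/def2-SVP in the gas phase wherever nothing else is named, with each barrier counted from the reactant at its lowest located minimum. For the climb to the saddle point, the calculation gives a barrier in electronic energy above the reactant at its lowest located minimum at B3LYP-D3(BJ)/def2-SVP in the gas phase that comes to 36.6 kcal/mol. Taking the step through to its end, there is also a reaction energy in electronic energy between the separate, relaxed molecules of the two sides at B3LYP-D3(BJ)/def2-SVP in the gas phase that comes to 15.2 kcal/mol.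

Next in line, the functional stays and the basis set changes: those single points yield a barrier in electronic energy above the reactant at its lowest located minimum at B3LYP-D3(BJ)/def2-TZVP//B3LYP-D3(BJ)/def2-SVP in the gas phase that comes to 35.1 kcal/mol. For the whole step they give a reaction energy in electronic energy between the separate, relaxed molecules of the two sides at B3LYP-D3(BJ)/def2-TZVP//B3LYP-D3(BJ)/def2-SVP in the gas phase that comes to 10.9 kcal/mol. Set against B3LYP-D3(BJ)/def2-SVP, B3LYP-D3(BJ)/def2-TZVP//B3LYP-D3(BJ)/def2-SVP lowers the barrier, counted from the reactant at its lowest located minimum, by 1.6 kcal/mol, both in electronic energy in the gas phase.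

Last comes another functional with another basis set, and the saddle point now stands at a barrier in electronic energy above the reactant at its lowest located minimum at ωB97X-D/6-311+G(d,p)//B3LYP-D3(BJ)/def2-SVP in the gas phase that comes to 42.4 kcal/mol. The whole step carries a reaction energy in electronic energy between the separate, relaxed molecules of the two sides at ωB97X-D/6-311+G(d,p)//B3LYP-D3(BJ)/def2-SVP in the gas phase that comes to 16.6 kcal/mol. Set against B3LYP-D3(BJ)/def2-SVP, ωB97X-D/6-311+G(d,p)//B3LYP-D3(BJ)/def2-SVP raises the barrier, counted from the reactant at its lowest located minimum, by 5.7 kcal/mol, both in electronic energy in the gas phase.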